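Note to self, start at the reacting atoms: in `[O:8]1[O:2][O:6][CH2:3][CH2:4]1>>[O:8]=[CH2:4].[O-:2][O+:6]=[CH2:3]`, C3 and C4 are bonded methylene carbons, each with two hydrogens, C3 carrying O6 and C4 carrying O8, and O2 is the middle oxygen of the chain O8, O2, O6.

The step drawn here, read from left to right, is a cycloreversion of a primary ozonide to a carbonyl oxide and a carbonyl compound.

The reactant is a neutral five-membered ring of two carbons and three oxygens, with single bonds all the way round. Two bonds break: C3-C4 and O2-O8. C3-O6 rises to a double bond, and O8-C4 rises to a double bond. C4 and O8 end up as formaldehyde. The other product, the carbonyl oxide, has the chain C3, O6, O2, with a formal positive charge on O6 and a formal negative charge on O2.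

The zero of every barrier is the reactant at its lowest located minimum; a solvent model enters by single points alone, on the geometries optimised in the gas phase; one level serves throughout, B3LYP-D3(BJ)/def2-SVP, and the energies are electronic.

For this step a barrier of 19.0 kcal/mol in the gas phase stands beside one of 15.4 kcal/mol in a conductor-like polarizable continuum model of acetonitrile, and the shift is -3.6 kcal/mol.

With 32 steps of this class counted, the median of the shifts is -3.1 kcal/mol, and -3.6 kcal/mol to -2.4 kcal/mol is the span of eight in ten; this step is one of the counted; it lies at the lower edge of that span.

Turning to a further step of this class, the barrier in the conductor-like model of acetonitrile is estimated as the one in the gas phase less 3.1 kcal/mol; that estimate has a margin of 0.7 kcal/mol, the farthest that the span runs from its median; the margin is on the shift alone, not on how true the continuum model is.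

This step's barrier by the rule is 19.0 kcal/mol less 3.1 kcal/mol, which is 15.9 kcal/mol; the barrier computed in the conductor-like model of acetonitrile is 15.4 kcal/mol; the two lie 0.5 kcal/mol apart, inside the margin; had nothing been taken off, 3.6 kcal/mol would lie between the two.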